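`C=[C:1](/[N:2]=[N:6]/C)[CH:9]=O`

A formyl group, a methylene end and an azo nitrogen all sit on C1 in the reaction `C=[C:1](/[N:2]=[N:6]/C)[CH:9]=O>>C=[C-:1]/[N+:2](=[N:6]/C)[CH:9]=O`. In this step, as in every member of its class, a carbon-nitrogen bond forms and a carbon-carbon bond breaks; the members are steps that start from one molecule, all from two public data sets and recomputed here. For the class it counts which bonds change and which of them share an atom, nothing else in the molecule; no member has more than 10 non-hydrogen atoms. The reactant `C=[C:1]([CH:9]=O)/[N:2]=[N:6]/C` has seven non-hydrogen atoms: four carbons, two nitrogens and one oxygen, in an open chain with a single branch point at C1. C1 is an alkene carbon; its double bond runs to the methylene end, and its two single bonds run to N2 and to C9. C9 is the carbonyl carbon of the formyl group, and it bears the oxygen and one hydrogen. N2 is joined by a double bond to N6, and N6 bears a methyl group. Both nitrogens are neutral as drawn. C9 and N2 are both attached to C1 in the reactant, so the bond that forms joins two neighbours of the same carbon. C1-C9 breaks and C9-N2 forms in the same step. In the product `C=[C-:1]/[N+:2]([CH:9]=O)=[N:6]/C` the formyl group stands on N2, which now has C1, C9 and N6 as its neighbours and bears a formal positive charge. C1 now bears a formal negative charge, with the methylene end and N2 as its two neighbours. The two barriers are taken from the minimum at the reactant end of the path; one level serves throughout, B3LYP-D3(BJ)/def2-SVP, for geometries and harmonic frequencies too; free energies are for an ideal gas at 1 atm, 298.15 K; in this class one molecule passes through the saddle point. A free energy of activation holds more than the electronic barrier: the changes in zero-point energy and thermal enthalpy, and the entropy change times minus the temperature. This step's barrier is 56.6 kcal/mol in electronic energy and 55.4 kcal/mol in free energy: a correction of -1.2 kcal/mol. Among 250 steps of this class the correction runs from -3.3 kcal/mol to -1.3 kcal/mol in four cases of five, with -2.0 kcal/mol as its median; the step told here lies over that range. For a further step of the class: its electronic barrier less 2.0 kcal/mol, margin 1.3 kcal/mol: enough in at least four of five counted steps. Checked on this step itself: 54.6 kcal/mol from the rule, 55.4 kcal/mol from the calculation, a distance of 0.8 kcal/mol, inside the margin; the margin is the greater distance from the median to an end of the range, so a step past the end nearer the median may still fall inside it.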